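`CCC(=O)[C:7]1=[CH:3][CH2:8][N:9]=[N:1][C@@H:2]1C>>CCC(=O)/[C:7]([CH:3]=[CH2:8])=[CH:2]\C.[N:9]#[N:1]`

`CCOC(=O)[C:7]1=[CH:3][CH2:8][N:9]=[N:1][C@H:2]1C>>CCOC(=O)/[C:7]([CH:3]=[CH2:8])=[CH:2]\C.[N:9]#[N:1]`

Taken from left to right as drawn, the one reaction is a retro-Diels-Alder loss of dinitrogen from a 3,6-dihydropyridazine to a diene and so is the other.

Both reactions start from the same kind of six-membered ring, which runs C7, C3, C8, N9, N1, C2 and closes through the C2-C7 bond. In this ring, double bonds join C7 to C3 and N9 to N1, C8 is a methylene carbon, and C2 carries a methyl group. The right-hand side of each reaction holds two separate molecules: dinitrogen, made of N9 and N1, and an open-chain diene, made up of the carbons C2, C7, C3 and C8 with their groups. The ring is gone on this side. C8-N9 breaks, and C2-N1 breaks. C8-C3 rises to a double bond, and so does C7-C2. C3-C7 drops to a single bond, and N1-N9 rises to a triple bond. The one group that differs stands on C7: a propanoyl group in the propanoyl member, an ethoxycarbonyl group in the ethoxycarbonyl member. On the left-hand side, C7 is a ring carbon next to C2, the carbon that loses its bond to N1. On the right-hand side, the group is on the same C7, an inner carbon of the diene, where C3-C7 and C7-C2 meet. On both sides, then, the group sits directly on an atom whose bonds change.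

Reaction energies are ranked with their signs, the more negative being the lower, and not ranked at 1.0 kcal/mol or less apart; in the solvent model no structure is relaxed again: reactants and products stand as optimised in the gas phase; either member's reaction energy is a difference between the separate, relaxed molecules of the two sides: right-hand side less left-hand side; the level B3LYP-D3(BJ)/def2-SVP and electronic energy are common to the four reaction energies.

The reaction energies in the gas phase are -25.8 kcal/mol (the propanoyl member) and -27.0 kcal/mol (the ethoxycarbonyl member), so that the ethoxycarbonyl member lies 1.2 kcal/mol lower.

In a conductor-like polarizable continuum model of toluene the reaction energy of the propanoyl member is -24.2 kcal/mol and that of the ethoxycarbonyl member -25.4 kcal/mol, so that the ethoxycarbonyl member lies 1.2 kcal/mol lower.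

The ethoxycarbonyl member's reaction energy less the propanoyl member's equals the energy of an exchange on paper, in which the ethoxycarbonyl member's reaction runs forwards and the propanoyl member's backwards.

As the medium changes, the propanoyl member's reaction energy shifts by +1.6 kcal/mol, the ethoxycarbonyl member's by +1.6 kcal/mol; the difference is -1.2 kcal/mol both times: unchanged to the tenth.

For 315 pairs from 253 reactions of the class, this change of medium shifts a reaction energy by 1.7 kcal/mol and the difference within a pair by 0.2 kcal/mol, median sizes; in eight pairs out of ten the difference changes by at most 0.4 kcal/mol; ranking is possible in the gas phase for 240 pairs: in the conductor-like model of toluene the ranking comes out the same in 233, opposite in none, too close to call in 7; this pair was itself counted.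

For one more pair from the class, the difference in the gas phase serves as the estimate in the conductor-like model of toluene, to within 0.4 kcal/mol eight times out of ten; of the 240 ranked pairs the ranking survives in 233; one reaction energy alone shifts by 1.7 kcal/mol in the median, at least double the 0.2 kcal/mol of a difference; whether the continuum model is right in itself, these counts do not say.

The rule holds exactly here: the difference is the same to the tenth at both settings; the ethoxycarbonyl member stays the lower member, in the gas phase and in the conductor-like model of toluene.

How often such an estimate holds was counted on some computed cases of the class; for further cases it may hold less often.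

B3LYP-D3(BJ)/def2-SVP puts the gas-phase reaction energies too high: on the same geometries ωB97M-V/def2-TZVP gives -32.3 kcal/mol for the propanoyl member and -32.0 kcal/mol for the ethoxycarbonyl member. By those values the two reaction energies are too close to rank. In toluene, by the same solvent shifts as above, they become -30.7 kcal/mol for the propanoyl member and -30.4 kcal/mol for the ethoxycarbonyl member, so there the two reaction energies are too close to rank.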